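On seeing `[CH3:1][CH2:9][C@@:2](C)(N)[O:3]N` and `C[C:2]([CH3:1])(N)[CH2:9][O:3]N` side by side, the forecaster pictured a swap of two groups across one carbon-carbon bond. The drawn structures say what must happen. The methyl carbon C1 sits on C9 and ends up on C2. The oxygen O3, which carries an amino group of its own, sits on C2 and ends up on C9. In bond terms, C2-C1 forms and C9-O3 forms, while C9-C1 breaks and C2-O3 breaks. The reacting atoms C1, C2, O3 and C9 make a ring of four atoms at the transition state, and the link between C2 and C9 stays in place throughout.

The forecaster reasoned that such a double shift on a saturated backbone should be costly, because two strong single bonds would be stretched at once. It thought of the methyl group as a poor migrator that would have no lone pair to help it bridge. The forecaster argued that the amino group on C2 could support any positive character that might develop there, and it expected this help to keep the barrier below that of an unassisted alkyl exchange. The forecaster judged the exchange to be close to thermoneutral, so it expected a transition state in the middle of the path. For the travelling methyl group it expected a spot roughly midway, and it guessed that C1 would still be somewhat closer to C9 than to C2.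

Now to the optimised saddle point, starting with the methyl group in flight. On the side it is heading for, the geometry has a C2-C1 distance of 2.25 Å at the transition state, against a C2-C1 distance of 1.53 Å at the product end of the path. For this new bond, the blind forecast of 2.10 Å for C2-C1 at the transition state is 0.15 Å shorter than the calculated value and counts as a hit. On the side it is leaving, the structure shows a C9-C1 distance of 2.07 Å, where the starting molecule has a C9-C1 distance of 1.53 Å at the reactant end of the path. The blind forecast of 1.90 Å for C9-C1 at the transition state is 0.17 Å shorter than the calculated value.

The oxygen makes the opposite trip. Its old link to C2 appears as a C2-O3 distance of 2.47 Å, and its new link is a C9-O3 distance of 2.00 Å. The vibration that carries the molecule over the top is a single imaginary frequency of 776i cm-1.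

Lengths alone are hard to set against each other when carbon-carbon and carbon-oxygen bonds are mixed. Bond orders give a common scale, and a word on definitions is due: bond orders are Wiberg bond orders in the IAO basis and charges are IAO charges, at B3LYP-D3(BJ)/def2-SVP. On that scale, C2-O3 has made 96% of its change in bond order at the transition state, and C9-C1 has made 59% of its change in bond order. Of the two bonds being made, C9-O3 has made 33% of its change in bond order, and C2-C1 has made 26% of its change in bond order. As for the sequence on the way, along the path C9-C1 lags behind C2-O3. Over all four bonds, on average the four forming and breaking bonds stand at 53% of their change in bond order at the transition state. Regarding where the saddle point sits, the blind forecast that the transition state would be central holds: the saddle point is central.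

What remains is the price of the swap. A note on how the energies are quoted: barriers are counted from the minimum at the reactant end of the path; unless something else is named they are given in electronic energy, in the gas phase, at ωB97M-V/def2-TZVP//B3LYP-D3(BJ)/def2-SVP. The two ends of the path are separated by a reaction energy in electronic energy between the minima at the two ends of the path at ωB97M-V/def2-TZVP//B3LYP-D3(BJ)/def2-SVP in the gas phase that comes to 9.4 kcal/mol. At this level, the exchange is more uphill than the forecaster's guess of close to thermoneutral. The climb to the four-membered transition state comes out as a 93.0 kcal/mol barrier in electronic energy above the minimum at the reactant end of the path at ωB97M-V/def2-TZVP//B3LYP-D3(BJ)/def2-SVP in the gas phase. Set against that number, the blind forecast of 45.0 kcal/mol for the barrier in electronic energy above the minimum at the reactant end of the path at ωB97M-V/def2-TZVP//B3LYP-D3(BJ)/def2-SVP in the gas phase lies 48.0 kcal/mol under the calculated value.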